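I make molecules, so I look at what hangs on the chain. The step is `COC/[CH:1]=[CH:9]/[C:7](C)=[N+:4]=[N-:2]>>COC[C@H:1]1[CH:9]=[C:7](C)[N:4]=[N:2]1`. Counting along the reactant, there is a methoxy group, a methylene, then C1, C9, C7, N4 and N2. C1 carries the methoxymethyl group and one hydrogen. C9, next to it, carries one hydrogen. C7 carries a methyl group and the diazo unit. N4 bears the formal positive charge and N2 the formal negative charge, and N2 stands at the open end of the chain.

The step drawn here, read from left to right, is a 1,5-electrocyclisation of a vinyldiazo compound to a 3H-pyrazole.

Reading across the arrow, C1-N2 is the new bond, and it ties the chain into a ring. The drawn product holds a five-membered ring with two neighbouring nitrogens. C1-C9 and C7-N4 each drop to a single bond, and C9-C7 rises to a double bond. C1 ends up with four neighbours: its hydrogen, the methoxymethyl group, C9 and N2. C7 keeps its methyl group and now sits in the ring between C9 and N4. The formal charges on N4 and N2 are gone from the drawing of the product.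

Now the path itself. Unless something else is named, an energy here is an electronic energy at B3LYP-D3(BJ)/def2-SVP in the gas phase and a barrier is counted from the minimum at the reactant end of the path. For the bonds, bond orders are Wiberg bond orders in the IAO basis. The path has a single stage.

The bond to look at is C1-N2. 24% of the way along the stretch of the path in which the bonds change, the electronic energy at B3LYP-D3(BJ)/def2-SVP in the gas phase lies 22.1 kcal/mol above the minimum at the reactant end of the path; C1-N2 measures 2.39 Å (bond order 0.26).

Where does the transition state lie? The transition state lies at 38% of the stretch of the path in which the bonds change.

How high is the barrier? The calculation finds a barrier that comes to 23.9 kcal/mol in electronic energy above the minimum at the reactant end of the path at B3LYP-D3(BJ)/def2-SVP in the gas phase. Beside it stands a barrier that comes to 24.0 kcal/mol in electronic energy above the minimum at the reactant end of the path at ωB97M-V/def2-TZVP//B3LYP-D3(BJ)/def2-SVP in the gas phase.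

How much of its change in bond order has C1-N2 made at the transition state? At the transition state the forming bond stands at 37% of its change in bond order; under 40% counts as early and over 60% as late, so it is early; the per cent of the stretch measures something else, the place on the way.

Where on the path does C1-N2 reach the midpoint of its change? C1-N2 has made half of its change by 48% of the stretch of the path in which the bonds change.

Back to C1 and N2 once more, with the ring in view. 97% of the way along the stretch of the path in which the bonds change, the electronic energy at B3LYP-D3(BJ)/def2-SVP in the gas phase lies 3.8 kcal/mol above the minimum at the reactant end of the path; C1-N2 measures 1.57 Å (bond order 0.95).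

At 97% of that stretch the path is not yet at its end: the energy there lies 11.9 kcal/mol above the minimum at the product end of the path. The step as a whole comes with a -8.1 kcal/mol reaction energy in electronic energy between the minima at the two ends of the path at B3LYP-D3(BJ)/def2-SVP in the gas phase. With the geometries unchanged, a better level, ωB97M-V/def2-TZVP, gives this step a reaction energy of -15.6 kcal/mol.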